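The step `CS(=O)(=O)[C:7]([CH:3]=[CH2:6])=[CH2:8].O=C[C:1](F)=[CH2:4]>>CS(=O)(=O)[C:7]1=[CH:3][CH2:6][CH2:4][C@@:1](F)(C=O)[CH2:8]1` has to make two bonds, C6-C4 and C8-C1. In the same step C4-C1 drops to a single bond, C7-C8 drops to a single bond, C6-C3 drops to a single bond, and C3-C7 rises to a double bond. As drawn, from left to right, this step is a Diels-Alder reaction. The methylsulfonyl group stays on C7, and C1 keeps its fluorine and its formyl group, so the drawn product carries all three substituents on a ring of six carbons.

Between the two separate molecules and that product the calculation locates an exo saddle point, at which the formyl group is s-cis to the reacting double bond beside it and the reacting atoms form a ring of six atoms. This saddle point and the minima on both sides were optimised at B3LYP-D3(BJ)/def2-SVP, and every other level in this discussion is a single point on those geometries. How high is the barrier at the level of the optimisation, what energy lies between the two sides, and how far do these numbers differ from level to level?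

The setting, unless another is named: electronic energy, B3LYP-D3(BJ)/def2-SVP, the gas phase, with a barrier measured from the separated molecules. The step has an 8.3 kcal/mol barrier at B3LYP-D3(BJ)/def2-SVP in the gas phase, in electronic energy, above the separated molecules. Between its two sides lies a reaction energy of -50.4 kcal/mol at B3LYP-D3(BJ)/def2-SVP in the gas phase, in electronic energy, between the separate, relaxed molecules of the two sides.

What happens when the basis set alone is exchanged? B3LYP-D3(BJ)/6-31G(d) keeps the functional of the optimisation, and the step now shows a 7.5 kcal/mol barrier at B3LYP-D3(BJ)/6-31G(d)//B3LYP-D3(BJ)/def2-SVP in the gas phase, in electronic energy, above the separated molecules. For the two sides the same single points yield a reaction energy of -50.4 kcal/mol at B3LYP-D3(BJ)/6-31G(d)//B3LYP-D3(BJ)/def2-SVP in the gas phase, in electronic energy, between the separate, relaxed molecules of the two sides. Against the starting level, going from B3LYP-D3(BJ)/def2-SVP to B3LYP-D3(BJ)/6-31G(d)//B3LYP-D3(BJ)/def2-SVP, in electronic energy in the gas phase, moves the barrier, counted from the separated molecules, by 0.8 kcal/mol: the two values count as about the same.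

The next level has that same basis set and omits the dispersion term. Here the step shows a 16.1 kcal/mol barrier at B3LYP/6-31G(d)//B3LYP-D3(BJ)/def2-SVP in the gas phase, in electronic energy, above the separated molecules. The two sides are separated by a reaction energy of -42.7 kcal/mol at B3LYP/6-31G(d)//B3LYP-D3(BJ)/def2-SVP in the gas phase, in electronic energy, between the separate, relaxed molecules of the two sides. Going from B3LYP-D3(BJ)/def2-SVP to B3LYP/6-31G(d)//B3LYP-D3(BJ)/def2-SVP, in electronic energy in the gas phase, raises the barrier, counted from the separated molecules, by 7.8 kcal/mol.

Another functional enters with M06-2X/6-311+G(d,p), which also brings another basis set. What does the saddle point give there? On those geometries the step has a 12.8 kcal/mol barrier at M06-2X/6-311+G(d,p)//B3LYP-D3(BJ)/def2-SVP in the gas phase, in electronic energy, above the separated molecules. For the two sides the same single points yield a reaction energy of -52.8 kcal/mol at M06-2X/6-311+G(d,p)//B3LYP-D3(BJ)/def2-SVP in the gas phase, in electronic energy, between the separate, relaxed molecules of the two sides. Going from B3LYP-D3(BJ)/def2-SVP to M06-2X/6-311+G(d,p)//B3LYP-D3(BJ)/def2-SVP, in electronic energy in the gas phase, raises the barrier, counted from the separated molecules, by 4.5 kcal/mol.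

The basis set now stays and the functional is exchanged once again. The step has a 14.6 kcal/mol barrier at ωB97X-D/6-311+G(d,p)//B3LYP-D3(BJ)/def2-SVP in the gas phase, in electronic energy, above the separated molecules. Its two sides stand at a reaction energy of -53.6 kcal/mol at ωB97X-D/6-311+G(d,p)//B3LYP-D3(BJ)/def2-SVP in the gas phase, in electronic energy, between the separate, relaxed molecules of the two sides. Going from B3LYP-D3(BJ)/def2-SVP to ωB97X-D/6-311+G(d,p)//B3LYP-D3(BJ)/def2-SVP, in electronic energy in the gas phase, raises the barrier, counted from the separated molecules, by 6.3 kcal/mol.

One basis set remains, used with that same functional. On the same geometries the step has a 16.2 kcal/mol barrier at ωB97X-D/def2-TZVP//B3LYP-D3(BJ)/def2-SVP in the gas phase, in electronic energy, above the separated molecules. The two sides are separated by a reaction energy of -51.5 kcal/mol at ωB97X-D/def2-TZVP//B3LYP-D3(BJ)/def2-SVP in the gas phase, in electronic energy, between the separate, relaxed molecules of the two sides. Going from B3LYP-D3(BJ)/def2-SVP to ωB97X-D/def2-TZVP//B3LYP-D3(BJ)/def2-SVP, in electronic energy in the gas phase, raises the barrier, counted from the separated molecules, by 7.9 kcal/mol.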